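What stands on the atoms that are about to react? Nothing can be claimed before the drawing is in view: `C[c:3]1[n:10][n:11][cH:9][n:1][n:7]1.COB(OC)[C:4]#[CH:5]>>COB(OC)[C:4]1=[CH:5][C@:3]2(C)[N:10]=[N:11][C@H:9]1[N:1]=[N:7]2`. C3 bears a methyl group and sits in the ring between N7 and N10. C9 bears a hydrogen and sits between N11 and N1. On the other partner, C4 carries a boron atom with two methoxy groups, and C5 carries a hydrogen. The ring of `Cc1nncnn1` holds six atoms, four of them nitrogen.

The step drawn here, read from left to right, is a Diels-Alder reaction of an azine with an alkyne.

What has to change? Two bonds form, C3-C5 and C9-C4, and the flat ring of the drawing becomes a bridged bicycle. N7-N1 and N10-N11 each rise to a double bond.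

What could be said from this before any calculation? One would expect an alkyne to be a poorer partner than an alkene toward such a ring. The forecaster reasoned that the single methyl group would do little to raise the ring's orbital energies. The forecaster judged that the boron group would be unfavourable, and it reasoned that the empty boron orbital could give back some stabilisation at the transition state. For the overall energy, the forecaster thought that the ring would give up little stabilisation. The forecaster argued that trading a pi component of the alkyne for two sigma bonds should pay, and it expected the two nitrogen-nitrogen double bonds of the bicyclic product to limit the gain. The forecaster concluded that the step would run downhill.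

Now for the calculation. What must be fixed before a barrier means anything? Here the level is ωB97M-V/def2-TZVP//B3LYP-D3(BJ)/def2-SVP in the gas phase, energies are told in electronic energy and a barrier is measured from the separated molecules, save where something else is named.

How high, then, is the climb? The step has to clear a barrier that comes to 15.7 kcal/mol in electronic energy above the separated molecules at ωB97M-V/def2-TZVP//B3LYP-D3(BJ)/def2-SVP in the gas phase.

The blind forecast of 24.0 kcal/mol for the barrier in electronic energy above the separated molecules at ωB97M-V/def2-TZVP//B3LYP-D3(BJ)/def2-SVP in the gas phase turned out 8.3 kcal/mol too high.

Is that number tied to one method? On the geometries optimised at B3LYP-D3(BJ)/def2-SVP, the saddle point's and those of the minima on both sides, the barrier in electronic energy above the separated molecules in the gas phase comes to 11.1 kcal/mol at B3LYP-D3(BJ)/def2-SVP, 10.1 kcal/mol at B3LYP-D3(BJ)/6-31G(d), 10.8 kcal/mol at PBE0-D3(BJ)/def2-TZVP, 14.8 kcal/mol at ωB97X-D/def2-SVP and 15.7 kcal/mol at ωB97M-V/def2-TZVP.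

How far does each of the others stand from the reference? With B3LYP-D3(BJ)/def2-SVP as the reference, B3LYP-D3(BJ)/6-31G(d)//B3LYP-D3(BJ)/def2-SVP moves the barrier, counted from the separated molecules, by no more than 1.0 kcal/mol, in electronic energy in the gas phase: the two values count as about the same. Next, with B3LYP-D3(BJ)/def2-SVP as the reference, PBE0-D3(BJ)/def2-TZVP//B3LYP-D3(BJ)/def2-SVP moves the barrier, counted from the separated molecules, by no more than 0.3 kcal/mol, in electronic energy in the gas phase: the two values count as about the same. For the third comparison, with B3LYP-D3(BJ)/def2-SVP as the reference, ωB97X-D/def2-SVP//B3LYP-D3(BJ)/def2-SVP gives a barrier, counted from the separated molecules, that is 3.7 kcal/mol higher, in electronic energy in the gas phase.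

And what does a surrounding continuum do? The barrier, counted from the separated molecules, rises by 1.2 kcal/mol on the way from the gas phase into a conductor-like polarizable continuum model of acetonitrile, at B3LYP-D3(BJ)/def2-SVP, in electronic energy. With the second model of that liquid, the barrier, counted from the separated molecules, rises by 2.5 kcal/mol on the way from the gas phase into the SMD (solvation model based on density) continuum model of acetonitrile, at B3LYP-D3(BJ)/def2-SVP, in electronic energy. A second liquid comes next: the barrier, counted from the separated molecules, moves by 0.8 kcal/mol on the way from the gas phase into a conductor-like polarizable continuum model of toluene, at B3LYP-D3(BJ)/def2-SVP, in electronic energy: the two values count as about the same. Its other model completes the set: the barrier, counted from the separated molecules, rises by 2.9 kcal/mol on the way from the gas phase into the SMD (solvation model based on density) continuum model of toluene, at B3LYP-D3(BJ)/def2-SVP, in electronic energy.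

Where does the step lead? The path ends with a reaction energy that comes to -28.5 kcal/mol in electronic energy between the minima at the two ends of the path at ωB97M-V/def2-TZVP//B3LYP-D3(BJ)/def2-SVP in the gas phase. The geometry's own method has a reaction energy that comes to -26.0 kcal/mol in electronic energy between the minima at the two ends of the path at B3LYP-D3(BJ)/def2-SVP in the gas phase. The two sides show a reaction energy that comes to -36.0 kcal/mol in electronic energy between the separate, relaxed molecules of the two sides at ωB97M-V/def2-TZVP//B3LYP-D3(BJ)/def2-SVP in the gas phase.

The blind forecast of -19.0 kcal/mol for the reaction energy in electronic energy between the separate, relaxed molecules of the two sides at ωB97M-V/def2-TZVP//B3LYP-D3(BJ)/def2-SVP in the gas phase turned out 17.0 kcal/mol too high.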